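`CC(C)/[CH:2]=[S+:6]/[O-:3].C[C:9](C)=[CH:1]C=O>>CC(C)[C@@H:2]1[S:6][O:3][C@H:1](C=O)[C:9]1(C)C`

`CC(C)/[CH:2]=[S+:6]/[O-:3].C[C:9](C)=[CH:1]CC#N>>CC(C)[C@@H:2]1[S:6][O:3][C@H:1](CC#N)[C:9]1(C)C`

The two reactions shown share their class: either one, taken from left to right as drawn, is a 1,3-dipolar cycloaddition of a sulfine (a thiocarbonyl oxide) to an alkene.

The single change between the two reactions is the group on C1: the formyl member has a formyl group there, the cyanomethyl member a cyanomethyl group. The left-hand side of each reaction holds two separate molecules. One is the same sulfine in both, with an isopropyl group on C2, a double bond C2-S6, and O3 on S6, where S6 carries a positive and O3 a negative formal charge. The other is an alkene with a double bond C9-C1 and two methyl groups on C9. The right-hand side of each reaction holds one molecule, a ring of five atoms in the sequence C2, S6, O3, C1, C9, with no formal charges. Two bonds are new on that side: C2-C9 forms and O3-C1 forms. C2-S6 drops to a single bond, and C9-C1 drops to a single bond; no bond of the left-hand side is gone. On both sides the changed group stands on C1, itself an atom whose bonds change: on the alkene carbon on the left, on the ring carbon between O3 and C9 on the right. In the formyl member its carbonyl carbon is bonded to C1; in the cyanomethyl member a methylene carbon is bonded to C1, and the cyano group stands on that methylene carbon.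

The same structures, those optimised at B3LYP-D3(BJ)/def2-SVP, are used at both levels; one definition serves both members: right-hand side less left-hand side, taken between the separate, relaxed molecules of the two sides; neither the kind of energy nor the medium changes: each number is an electronic reaction energy in the gas phase; a difference of 1.0 kcal/mol or less is too close to call; above that, the lower reaction energy is the more negative or less positive one.

At B3LYP/def2-SVP the reaction energy of the formyl member is -23.9 kcal/mol and that of the cyanomethyl member -29.4 kcal/mol: a difference of 5.5 kcal/mol, and the cyanomethyl member lies lower.

The formyl member has a reaction energy of -35.6 kcal/mol at B3LYP-D3(BJ)/def2-SVP, the cyanomethyl member one of -41.4 kcal/mol; the cyanomethyl member's reaction energy is the lower of the two, by 5.8 kcal/mol.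

The cyanomethyl member's reaction energy less the formyl member's equals the energy of an exchange on paper, in which the cyanomethyl member's reaction runs forwards and the formyl member's backwards.

From B3LYP/def2-SVP to B3LYP-D3(BJ)/def2-SVP, -11.7 kcal/mol is the shift of the formyl member's reaction energy and -12.0 kcal/mol that of the cyanomethyl member's; the difference was -5.5 kcal/mol and becomes -5.8 kcal/mol: a change of 0.3 kcal/mol.

Within the class (480 counted pairs from 376 reactions), the median shift of a reaction energy is 9.4 kcal/mol in size, the median change of a difference 0.5 kcal/mol; eight in ten differences change by 1.2 kcal/mol or less; a lower member can be named at B3LYP/def2-SVP in 372 pairs: at B3LYP-D3(BJ)/def2-SVP the same member is lower in 347, the other in none, and the call is too close in 25; this pair is part of that count.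

Given a further pair from this class, take the difference at B3LYP-D3(BJ)/def2-SVP to be its value at B3LYP/def2-SVP: within 1.2 kcal/mol of that value eight times out of ten; of the 372 ranked pairs the ranking survives in 347; the 0.5 kcal/mol of a difference compares with 9.4 kcal/mol for a reaction energy on its own: at least double; the accuracy of either level is not what these counts test.

Held against that rule, this pair's difference changes by 0.3 kcal/mol, within the rule's 1.2 kcal/mol; at B3LYP/def2-SVP as at B3LYP-D3(BJ)/def2-SVP, the lower reaction energy belongs to the cyanomethyl member.

How often such an estimate holds was counted on some computed cases of the class; for further cases it may hold less often.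

The def2-SVP basis is too small for the bonds of oxidised sulfur. B3LYP-D3(BJ)/def2-SVP puts the reaction energies too low: on the same geometries ωB97M-V/def2-TZVP gives -29.8 kcal/mol for the formyl member and -34.0 kcal/mol for the cyanomethyl member.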